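Start at the reactant end of the path, before any bond has started to change. A single molecule stands there, and a single molecule stands at the other end. The step as drawn runs `C[N+:2]([C-:5](c1c(F)c(F)c(F)c(F)c1F)[CH:7]=[CH2:8])=[CH2:6]>>C[N:2]1[C:5](c2c(F)c(F)c(F)c(F)c2F)=[CH:7][CH2:8][CH2:6]1`. As drawn, from left to right, this step is a 1,5-electrocyclisation of a C-vinyl azomethine ylide.

What does the reactant hold at its reacting atoms? N2 carries a formal positive charge, and C5, bonded to it, carries a formal negative charge. N2 is double-bonded to C6, a methylene end with two hydrogens. C5 is single-bonded to C7, and C7 is double-bonded to C8, a second methylene end. Read along the chain, the five atoms run C6, N2, C5, C7, C8, and both termini of that chain are methylene carbons.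

Which groups sit on those atoms? N2 bears a methyl group as its third substituent. C5 bears a phenyl ring with fluorine on each of its five remaining ring carbons. C5 has three neighbours: N2, C7 and the carbon of that fluorinated ring. C7 carries one hydrogen.

Which bonds change? The two termini of the chain, C6 and C8, are joined: C6-C8 forms as a new bond. N2-C6 drops to a single bond. C7-C8 drops to a single bond. C5-C7 rises to a double bond.

What stands at the product end? The product, `C[N:2]1[CH2:6][CH2:8][CH:7]=[C:5]1c1c(F)c(F)c(F)c(F)c1F`, holds a five-membered ring with one nitrogen atom in it. The formal charges are gone, and the molecule is neutral as drawn. The ring runs N2, C5, C7, C8, C6 and back to N2, with its double bond between C5 and C7. The methyl group stays on N2, and the fluorinated ring stays on C5. C7 keeps its one hydrogen, and C8 and C6 are both methylene groups of the ring.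

How high is the barrier, how far along the path does the saddle point lie, and where does this step stand among its like?

At B3LYP-D3(BJ)/def2-SVP in the gas phase: electronic energies, counted from the minimum at the reactant end of the path; a bond's progress is the share made of its change in Wiberg bond order between the path's two ends. 9.9 kcal/mol is the barrier, -37.9 kcal/mol the reaction energy. The saddle point has C6-C8 at 2.41 Å (bond order 0.43). 33%: so far the forming bond has come at the saddle point; over 95 steps of the class, computed alike, the median is 31%, and the middle eight tenths run from 30% to 33%: this step lies at the upper edge of that span, within a point of its end. Halved at the median of their reaction energies, -40.9 kcal/mol, these steps show a median of 31% at the saddle points of the more downhill half and of 32% in the other half: within a point of each other: in this class the two halves do not part; this step is of the less downhill half. From class to class: of the 154 classes computed alike, the third whose median reaction energies are the most downhill (-108.0 kcal/mol to -35.0 kcal/mol) has its classes' saddle points at a median of 26%, the middle third 39%, the third at the uphill end (-10.0 kcal/mol to +38.3 kcal/mol) 51%; this step's class, at -40.9 kcal/mol, is of the first third; for related steps textbooks know this direction, the more downhill the earlier the saddle point, as the Hammond postulate. Within 2 points of the median of this step's class: there lie eight of ten or more of its steps, and so much a next step of the class has to allow for.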